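I have two bonds to track in `C[C@@:1]1([CH:5]=O)[CH:7]=[CH:9][CH:8]=[C:6]1Cl>>C[C:1]1=[C:6](Cl)[CH:8]=[CH:9][C@H:7]1[CH:5]=O`: C5-C7 forms and C5-C1 breaks. The aldehyde carbon C5 leaves C1 and ends up on C7, the ring atom next to C1. The ring in the drawn molecule has five carbons. Around it the double bonds shift. C1-C6 rises to a double bond and C9-C8 rises to a double bond, while C7-C9 drops to a single bond and C8-C6 drops to a single bond. That is the whole change, and it is the chloro member.

The second member is `C[C@:1]1([CH:5]=O)[CH:7]=[CH:9][CH:8]=[C:6]1Oc1ccccc1`. One thing differs: the group on C6, chloro in one and phenoxy in the other. C6 belongs to neither C5-C7 nor C5-C1. It is bonded to C1, the atom that gives up C5, and C1 links it to C7. So the varied group stands on a carbon next to an atom that loses a bond. Two questions are open for me. Does the swap move the barrier, and in which direction? Does it touch C5-C1 alone, or C5-C7 as well?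

I start with the barrier. What follows is electronic energy at ωB97M-V/def2-TZVP on geometries from B3LYP-D3(BJ)/def2-SVP in the gas phase wherever nothing else is named, with each barrier counted from the reactant at its lowest located minimum. Going from the chloro member to the phenoxy member raises the barrier in electronic energy above the reactant at its lowest located minimum at ωB97M-V/def2-TZVP//B3LYP-D3(BJ)/def2-SVP in the gas phase by 1.4 kcal/mol, from 14.9 kcal/mol to 16.3 kcal/mol.

Now I look inside each saddle point. C6 is bonded to C1. The bond I ask about next is C5-C1. How long is it? The chloro member has a C5-C1 distance of 1.85 Å at the transition state of the chloro member. The phenoxy member has a C5-C1 distance of 1.82 Å at the transition state of the phenoxy member.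

Then I cross to the other side of C1, to C5-C7. C5-C7 at the transition state of the chloro member, 1.86 Å, is longer than that bond at the transition state of the phenoxy member, 1.82 Å.

I set the two bonds against each other, one member at a time. C5-C7 at the transition state of the chloro member, 1.86 Å, and C5-C1, 1.85 Å, are about the same. C5-C7 at the transition state of the phenoxy member, 1.82 Å, and C5-C1, 1.82 Å, are about the same.

Lengths alone leave one thing open, so I turn to bond orders. The bond orders are of Wiberg's kind, in the IAO basis, at B3LYP-D3(BJ)/def2-SVP. Which bond has come further in the chloro member? At the transition state of the chloro member, C5-C1 and C5-C7 are about equally far along. And in the phenoxy member? C5-C7 and C5-C1 are about equally far along at the transition state of the phenoxy member.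

Where on the path does the saddle point stand? The transition state is central in both members. How evenly do the two bonds change? The two members are about the same in the mean share of their change in bond order that the two forming and breaking bonds have made and the synchronicity, all at the transition state.

Where does the step end? The reaction energy in electronic energy between the separate, relaxed molecules of the two sides at ωB97M-V/def2-TZVP//B3LYP-D3(BJ)/def2-SVP in the gas phase for the chloro member, -1.6 kcal/mol, and that for the phenoxy member, -1.1 kcal/mol, are about the same.

One more pair of barrier values remains, from the method of the geometries. The barrier in electronic energy above the reactant at its lowest located minimum at B3LYP-D3(BJ)/def2-SVP in the gas phase for the chloro member, 14.0 kcal/mol, and that for the phenoxy member, 14.7 kcal/mol, are about the same.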